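`O=C[C@@]1(Br)C[C@H:1]2[C:6](=O)[O:5][C@@H:4]1[CH:3]=[CH:8]2`

The bridgehead carbons C1 and C4 carry the bonds that break in `O=C[C@@]1(Br)C[C@H:1]2[C:6](=O)[O:5][C@@H:4]1[CH:3]=[CH:8]2>>O=[C:6]=[O:5].O=C[C@@]1(Br)C[CH:1]=[CH:8][CH:3]=[CH:4]1`. As drawn, from left to right, this step is a retro-Diels-Alder loss of carbon dioxide from the bicyclic adduct of a 2-pyrone and an alkene. In the reactant `O=C[C@@]1(Br)C[C@@H:1]2[CH:8]=[CH:3][C@H:4]1[O:5][C:6]2=O`, C1 holds the carbonyl carbon C6 of a lactone bridge, and C4 holds the ring oxygen O5 of the same bridge. The carbon next to C4 bears a bromine atom and a formyl group, and a methylene group links that carbon to C1. A third bridge runs from C1 to C4 through the alkene carbons C8 and C3. Each pair of the three bridges closes a six-membered ring. Two molecules stand on the product side. Carbon dioxide `O=[C:6]=[O:5]` is built from C6, O5 and the carbonyl oxygen of the lactone. The other product `O=C[C@]1(Br)[CH:4]=[CH:3][CH:8]=[CH:1]C1` is a six-membered carbocycle with two conjugated carbon-carbon double bonds. Two bonds break: C1-C6 and C4-O5. O5-C6 rises to a double bond, which gives C6 two double bonds to oxygen. In the ring, C1-C8 rises to a double bond, C3-C4 rises to a double bond, and C8-C3 drops to a single bond. C1, C8, C3 and C4 now form an unbroken chain of alkene carbons, with C1 and C4 at its ends. Each reaction energy is the difference between the separate, relaxed molecules of the two sides: what the product side has, less what the reactant side has; throughout this class one molecule becomes two; a single level serves throughout, B3LYP-D3(BJ)/def2-SVP in the gas phase, for geometries and harmonic frequencies too; 298.15 K, every species an ideal gas at 1 atm. The electronic reaction energy of this step, -8.5 kcal/mol, becomes -23.8 kcal/mol in free energy: the correction amounts to -15.3 kcal/mol. The entropy term alone comes to -13.1 kcal/mol: two molecules move and turn freely where one did, and what was vibration is now free motion; the remaining -2.2 kcal/mol of the correction comes from zero-point energy and thermal enthalpy. Class aside, over 8,144 computed steps in which one molecule becomes two, none larger than 24 non-hydrogen atoms, around a median of -15.1 kcal/mol, four in five of the corrections lie from -17.1 kcal/mol to -13.3 kcal/mol; where no class is known, take 15.1 kcal/mol off the electronic reaction energy and keep a margin of 2.0 kcal/mol. The margin is too narrow for some kinds of splitting, though, which take off about 18 kcal/mol. In this one class 384 steps are counted: median correction -15.2 kcal/mol, four fifths of them between -15.6 kcal/mol and -14.8 kcal/mol; this step's own correction lies inside that range. The class's rule gives a further step's reaction energy in free energy as its electronic reaction energy less 15.2 kcal/mol, give or take 0.4 kcal/mol, that range's farthest reach from its median; a margin here is on the correction alone, not on the reaction energy's own accuracy. The coarser rule, worked on this step, gives -23.6 kcal/mol where the calculation has -23.8 kcal/mol: 0.2 kcal/mol apart, inside the coarser rule's margin of 2.0 kcal/mol. The class's rule, worked likewise: -8.5 kcal/mol less 15.2 kcal/mol gives -23.7 kcal/mol, 0.1 kcal/mol from the computed -23.8 kcal/mol, inside the class's margin of 0.4 kcal/mol; here the class's rule comes nearer.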